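The reaction as drawn is `CCC/[C:2](C)=[S+:5]/[O-:1].C[C:6]#[C:3]C(F)F>>CCC[C@@:2]1(C)[S:5][O:1][C:6](C)=[C:3]1C(F)F`. In the left-hand molecule, C2 carries a propyl group and a methyl group and is double-bonded to S5, and S5 also holds O1, with a formal plus on S5 and a formal minus on O1. In the alkyne, each carbon of the triple bond carries one group and no hydrogen: C6 has a methyl group and C3 has a difluoromethyl group.

The atoms O1, S5 and C2 make a chain of three, and its two ends, O1 and C2, are the atoms that bond to the alkyne. Which end of the alkyne goes to which end of the chain? The product as drawn settles that: C2 is joined to C3, the carbon with the difluoromethyl group, and O1 is joined to C6, the carbon with the methyl group. Two new bonds, C2-C3 and O1-C6, form in this one step.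

The product is a ring of five atoms, running C2, S5, O1, C6, C3 and back to C2. Inside it, C2-S5 drops to a single bond and C3-C6 drops to a double bond. The formal charges on S5 and O1 are gone in the product. C2 now has four different neighbours, namely the propyl group, the methyl group, S5 and C3, and it is drawn with one fixed configuration. The difluoromethyl group ends up on the ring carbon next to that centre, and the methyl group from the alkyne sits on the ring carbon bonded to O1. The propyl group and the two fluorine atoms are spectators.

How high is the barrier for this step? Energies are electronic, at B3LYP-D3(BJ)/def2-SVP; the barrier is counted from the complex of the two partners; each number in a solvent rests on single points at the gas-phase geometries and is set against the gas phase; 0.5 kcal/mol or less counts as about the same. The calculation gives the step a barrier of 21.5 kcal/mol in the gas phase. For acetonitrile, the conductor-like model raises the barrier by 1.2 kcal/mol; SMD raises it by 1.0 kcal/mol. For toluene, the conductor-like model raises the barrier by 0.7 kcal/mol; SMD raises it by 0.6 kcal/mol. Between the two solvents in the conductor-like model the barrier differs by 0.5 kcal/mol, which counts as about the same. By charge is meant the IAO charge. The labelled atoms are O1, S5 and C2 of the left-hand molecule as drawn and C3 and C6 of the triple bond; at them C2-C3 and O1-C6 form, C2-S5 drops to a single bond and C3-C6 drops to a double bond. At the transition state the labelled atoms bear 0.29 e less charge, signs aside, than at the reactant end of the path. In every 100 steps computed alike whose labelled atoms bear over 0.10 e less charge, signs aside, at the transition state, acetonitrile in the conductor-like model lowers the barrier in 31, raises it in 34 and leaves it about the same in 35: this step belongs to the 34 with the higher barrier; in SMD acetonitrile raises this step's barrier.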